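A: Begin with what the forecaster could see. It had the two structures, `C[c:8]1[c:1](O)[n:3][nH][c:4]1O` and `CC1=C(O)N2N[C@@]12O`, the list of bonds that change, the level and the medium. It had no energy, no distance and no bond order from the calculation.

B: And what do the drawings alone say?

A: The reactant is a five-membered ring with two nitrogen atoms next to each other, a hydroxyl group on C1, another on C4, and a methyl group on C8. C4 and N3 are not bonded; the nitrogen that carries the hydrogen stands between them. In the product the C4-N3 bond forms. That cuts the ring into a three-membered ring and a four-membered ring that share the new bond.

B: How did the forecaster get from there to a barrier?

A: The forecaster reasoned that the reactant would give up the delocalization of its five ring atoms. It reasoned that the two small fused rings would be costly to build. The forecaster argued that no bond breaks to pay for any of this, so the step should cost much energy. A very high barrier was therefore expected.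

B: And the look of the transition state?

A: The forecaster thought that it should be close to the product in shape. It expected the new bond to be largely made there, with C4 and N3 already drawn near each other.

B: Then the calculation. Geometry before energy, please.

A: On the course of the path, the path has a single stage. The saddle point shows a C4-N3 distance of 1.83 Å at the transition state, and the path ends with a C4-N3 distance of 1.46 Å at the product end of the path.

B: How far has the bond come by its order?

A: A word on terms: by bond order is meant the Wiberg bond order in the IAO basis, by charge the IAO charge, at B3LYP-D3(BJ)/def2-SVP. The calculation gives a C4-N3 bond order of 0.46 at the transition state, and C4-N3 has covered 43% of the way to its product bond order. Around the ring it gives a C4-C8 bond order of 0.97, a C1-C8 bond order of 1.54 and a C1-N3 bond order of 1.09.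

B: Do the charges on the two joining atoms move?

A: The calculation puts 0.27 e on C4 at the reactant end of the path and -0.33 e on N3. At the saddle point it finds 0.47 e on C4 at the transition state and -0.44 e on N3.

B: Now the energies. From where are they counted?

A: The convention is this: barriers are counted from the minimum at the reactant end of the path; unless something else is named they are given in electronic energy, in the gas phase, at ωB97M-V/def2-TZVP//B3LYP-D3(BJ)/def2-SVP. According to the calculation, the same saddle point gives a barrier in electronic energy above the minimum at the reactant end of the path in the gas phase of 92.5 kcal/mol at B3LYP-D3(BJ)/def2-SVP, 89.0 kcal/mol at M06-2X/def2-TZVP and 87.0 kcal/mol at ωB97M-V/def2-TZVP. For the whole step it gives a reaction energy of 73.6 kcal/mol in electronic energy between the minima at the two ends of the path at ωB97M-V/def2-TZVP//B3LYP-D3(BJ)/def2-SVP in the gas phase.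

B: Then guess by guess. The distance?

A: On the length, the blind forecast of 1.80 Å for C4-N3 at the transition state came out 0.03 Å too short, which counts as a hit.

B: The position of the saddle point?

A: On that, the blind forecast that the transition state would be late does not hold: this is a central transition state.

B: And the height?

A: On the barrier, the blind forecast of 65.0 kcal/mol for the barrier in electronic energy above the minimum at the reactant end of the path at ωB97M-V/def2-TZVP//B3LYP-D3(BJ)/def2-SVP in the gas phase came out 22.0 kcal/mol too low.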